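`C[CH:4](/[CH:6]=[NH+:2]/[CH-:5]O)[CH3:9]>>C/[CH:4]=[CH:6]\[NH:2][CH:5](O)[CH3:9]`

Two bonds change hands in this drawing: C9-C4 breaks and C5-C9 forms. The starting molecule has an isopropyl group on an iminium carbon, and the nitrogen carries on its other side a carbanion carbon that bears a hydroxyl group. One methyl of the isopropyl group ends up on that carbanion carbon, and the product is drawn as an enamine with a hydroxyethyl group on nitrogen.

In e, and in the order reactant end of the path, transition state, product end, the labelled atoms bear these IAO charges, at B3LYP-D3(BJ)/def2-SVP: C5 -0.05, 0.19, 0.22; C9 -0.38, -0.60, -0.41; C4 -0.08, -0.07, -0.23; C6 -0.22, -0.22, -0.04; N2 -0.10, -0.21, -0.32.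

C9 is the travelling methyl carbon, bonded to C4 at the start and to C5 at the finish, and C9 is more negative at the transition state than at either end of the path: by 0.22 e than at the reactant end, by 0.19 e than at the product end. C5 is the carbon drawn with the formal negative charge, flanked by the hydroxyl oxygen and by N2, and on the way to the transition state C5 has become more positive by 0.24 e: the largest such shift among the labelled atoms.

Again reactant end, transition state, product end of the path: the Wiberg orders (IAO basis, at B3LYP-D3(BJ)/def2-SVP) of the bonds that change: C5-C9 0.02, 0.31, 0.99; C9-C4 0.99, 0.42, 0.01; C5-N2 1.34, 1.36, 1.01; C6-C4 1.03, 1.51, 1.79; in the drawing, C6-N2 also changes, from a double to a single bond.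

The methyl group lets go of the isopropyl carbon and attaches to the hydroxyl-bearing carbon in the same step, and among the bonds that form or break the one furthest along at the transition state is C9-C4, which breaks, at 58% of its change in bond order; the one least far along is C5-C9, which forms, at 29%. Over the bonds that form or break (C5-C9 and C9-C4), and not over those that only change their order, the synchronicity at the transition state comes to 0.67; at 1 all of them would have gone through the same share of their change in bond order.

The Wiberg orders of an atom's own changing bonds, summed at the reactant end of the path, then at the transition state, then at the product end: C9 (C5-C9 and C9-C4): 1.01, 0.73, 1.00, with its lowest value at the transition state; C5 (C5-C9 and C5-N2): 1.36, 1.67, 2.00, with a value at the transition state that is neither its lowest nor its highest by as much as 0.10. Where a labelled atom with two or more changing bonds is more negative at the transition state than at either end of the path, the sum of these bonds' orders is lowest at the transition state, by 0.10 or more against both ends, in 95 of every 100 such atoms in the steps computed for this set as this one was, neither lowest nor highest by that much in 5, and highest in 0; C9 belongs to the 95 with the lowest sum at the transition state.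

For this methyl transfer across the carbon-nitrogen backbone the calculation gives a barrier in electronic energy above the minimum at the reactant end of the path at ωB97M-V/def2-TZVP//B3LYP-D3(BJ)/def2-SVP in the gas phase that comes to 55.1 kcal/mol.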